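Question: for the step `c1cc([C:9]2([C:6](=[O:2])[N-:1][Cl:3])CCC2)co1>>c1cc([C:9]2([N:1]=[C:6]=[O:2])CCC2)co1.[Cl-:3]`, which bonds change, in what sequence, and how high is the barrier?

Answer: the reactant `[O:2]=[C:6]([N-:1][Cl:3])[C:9]1(c2ccoc2)CCC1` holds a four-membered carbocycle and a five-membered furan ring. C9 belongs to the carbocycle and also carries the furan ring and the carbonyl carbon C6. C6 is double-bonded to O2 and single-bonded to N1, which bears the formal negative charge and the chlorine atom Cl3. On the product side, N1 stands on C9 and is double-bonded to C6, and C6 keeps its double bond to O2. So C9-N1 forms, C9-C6 breaks and N1-Cl3 breaks, with Cl3 leaving as the chloride ion, and C6-N1 rises to a double bond. The step drawn here, read from left to right, is a Hofmann rearrangement of an N-haloamide anion to an isocyanate and a halide ion.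

C9 has to shift from C6 to N1 while N1 loses its chlorine. Do these changes pass through one saddle point, with no intermediate between them? Which bond moves first? How far has each come at the transition state, and where does the negative charge sit there?

The path has a single stage. The saddle point has a single imaginary frequency of 415i cm-1, and N1-Cl3 makes up 51% of the stretching of the three forming and breaking bonds in the imaginary mode. The optimised structure there shows lengths of 2.19 Å for C9-N1 and 1.75 Å for C9-C6 and 2.38 Å for N1-Cl3 at the transition state. The path begins with C9-C6 measuring 1.55 Å at the reactant end of the path and N1-Cl3 measuring 1.82 Å, and it finishes with C9-N1 measuring 1.45 Å at the product end of the path.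

To gauge the progress of each bond: the bond orders are of Wiberg's kind, in the IAO basis and the charges are IAO charges, at B3LYP-D3(BJ)/ma-def2-SVP (with p functions on hydrogen). N1-Cl3 has made 61% of its change in bond order at the transition state; C9-C6 has made 38% of its change in bond order; C9-N1 has made 19% of its change in bond order. Along the path N1-Cl3 changes before C9-N1. On average the three forming and breaking bonds stand at 40% of their change in bond order at the transition state, and this is an early transition state. Around C6, the calculation has a bond order of 1.76 for C6-N1 at the transition state and a bond order of 1.57 for O2-C6.

Where has the negative charge gone by this point? The departing chlorine carries a charge of -0.15 e on Cl3 at the reactant end of the path and then a charge of -0.68 e on Cl3 at the transition state. The nitrogen atom beside it carries a charge of -0.53 e on N1 at the reactant end of the path and then a charge of -0.36 e on N1 at the transition state.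

How high is the climb to this saddle point, and where does the step end? The setting, unless another is named: free energy (low modes after Grimme, 1 atm), ωB97M-V/def2-TZVP//B3LYP-D3(BJ)/ma-def2-SVP (with p functions on hydrogen), a conductor-like polarizable continuum model of water, with a barrier measured from the reactant at its lowest located minimum; the geometries were optimised in that medium too. The step has a barrier that comes to 18.5 kcal/mol in free energy (low modes after Grimme, 1 atm) above the reactant at its lowest located minimum at ωB97M-V/def2-TZVP//B3LYP-D3(BJ)/ma-def2-SVP (with p functions on hydrogen) in a conductor-like polarizable continuum model of water. It ends with a reaction energy of -45.3 kcal/mol in free energy (low modes after Grimme, 1 atm) between the separate, relaxed molecules of the two sides at ωB97M-V/def2-TZVP//B3LYP-D3(BJ)/ma-def2-SVP (with p functions on hydrogen) in a conductor-like polarizable continuum model of water.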